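`C/[N+:1]([CH2-:7])=[CH:4]\C#N.C/[CH:6]=[CH:9]/[N+](=O)[O-]>>C[N:1]1[CH2:7][C@@H:6](C)[C@H:9]([N+](=O)[O-])[C@@H:4]1C#N`

`C/[N+:1]([CH2-:7])=[CH:4]\C#N.C/[CH:6]=[CH:9]/C=O>>C[N:1]1[CH2:7][C@@H:6](C)[C@H:9](C=O)[C@@H:4]1C#N`

Taken from left to right as drawn, each of the two reactions is a 1,3-dipolar cycloaddition of an azomethine ylide to an alkene.

One group separates the two reactions: the nitro member carries a nitro group on C9, and the formyl member carries a formyl group there. The nitro group is joined to C9 through its nitrogen, the formyl group through its carbon. On the left-hand side of each reaction stand two molecules. One is the azomethine ylide, shared by both members, with its methyl-bearing nitrogen N1 between the methylene end C7 and C4, which bears the cyano group. The other is an alkene whose double bond joins C9 to C6, with a methyl group on C6 and the changed group on C9. On the right-hand side stands one molecule, a five-membered ring built from N1, C7, C6, C9 and C4. The right-hand side has two bonds that the left-hand side lacks: C4-C9 and C7-C6. No bond is gone outright: C9-C6 drops to a single bond inside the ring, and the ylide's carbon-nitrogen double bond is a single bond on the right. The changed group sits directly on an atom whose bonds change. On the left-hand side that atom is the alkene carbon C9. On the right-hand side it is the ring carbon C9, bonded to C4, which places the group next to the cyano-bearing carbon.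

Both reaction energies are defined alike: the difference between the separate, relaxed molecules of the two sides, with the left-hand side subtracted; which member has the lower, that is the more negative, reaction energy is said only for differences above 1.0 kcal/mol; the structures of reactants and products were optimised once, at B3LYP-D3(BJ)/def2-SVP, and both levels use them; gas phase and electronic energy are common to the four reaction energies.

At B3LYP-D3(BJ)/def2-SVP the nitro member shows a reaction energy of -54.5 kcal/mol, the formyl member one of -50.7 kcal/mol; the difference comes to 3.8 kcal/mol, and the lower value belongs to the nitro member.

The nitro member's reaction energy at ωB97M-V/def2-TZVP amounts to -61.9 kcal/mol, the formyl member's to -58.8 kcal/mol; the nitro member's reaction energy is the lower of the two, by 3.1 kcal/mol.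

Subtracting the nitro member's reaction energy from the formyl member's gives the energy of a formal exchange: the formyl member's reaction forwards, the nitro member's backwards.

The shifts from B3LYP-D3(BJ)/def2-SVP to ωB97M-V/def2-TZVP are -7.4 kcal/mol (the nitro member) and -8.1 kcal/mol (the formyl member); with its sign, the difference is +3.8 kcal/mol before and +3.1 kcal/mol after the change, 0.7 kcal/mol apart.

For 603 counted pairs from 487 reactions of the class, signs aside, the median is 6.5 kcal/mol for a reaction energy's shift and 0.8 kcal/mol for a difference's change, and 1.4 kcal/mol bounds the change in eight pairs out of ten; ranking is possible at B3LYP-D3(BJ)/def2-SVP for 488 pairs: at ωB97M-V/def2-TZVP the ranking comes out the same in 442, opposite in 2, too close to call in 44; this pair was itself counted for the class.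

Looking ahead to the next pair of this class, the difference at ωB97M-V/def2-TZVP can be put equal to the one at B3LYP-D3(BJ)/def2-SVP, a rule that is off by 1.4 kcal/mol or less eight times out of ten; of the 488 ranked pairs the ranking survives in 442; a difference changes by 0.8 kcal/mol in the median, a reaction energy on its own shifts by 6.5 kcal/mol: at least twice as much; the 1.4 kcal/mol reflects how the differences scatter, not how accurate either level is.

In this pair the difference changes by 0.7 kcal/mol, within the rule's 1.4 kcal/mol; at B3LYP-D3(BJ)/def2-SVP as at ωB97M-V/def2-TZVP, the lower reaction energy belongs to the nitro member.

How often such an estimate holds was counted on some computed cases of the class; for further cases it may hold less often.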